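Bonds to make and break, by label, for this step: `C[C:7]1=[CH:8][C@H:3](c2ccc([N+](=O)[O-])cc2)[O:9]1>>C[C:7](/[CH:8]=[CH:3]/c1ccc([N+](=O)[O-])cc1)=[O:9]`. O9-C3 breaks. O9-C7 rises to a double bond. C8-C3 rises to a double bond. C7-C8 drops to a single bond. Tally for these notes: one bond breaks, no new connection between atoms forms, and three bonds change order.

Left side of the arrow. The reactant is a four-membered ring of C7, C8, C3 and O9. C7 carries the methyl group and is double-bonded to C8, so the ring double bond is C7-C8. C8 carries one hydrogen. C3 is the saturated ring carbon: it carries one hydrogen and the nitrophenyl group, with the nitro group para to C3, and it is a stereocentre as drawn. O9 is singly bonded to both C7 and C3.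

Right side of the arrow. The ring is gone, and an open chain runs from the methyl group through C7, C8 and C3 to the aryl ring. O9 stays on C7 as a ketone oxygen, and C3 has no oxygen left on it. C8-C3 is now the alkene, drawn trans, with the aryl ring on C3 and the acetyl group on C8 on opposite sides. C3 is an alkene carbon here, so the stereocentre of the left side is gone.

Every atom on the left turns up on the right, so the two structures are isomers and nothing enters or leaves. Each carbon keeps its substituents: the methyl group on C7, the hydrogen on C8, the hydrogen and the aryl ring on C3. Formal charges appear on the nitro group alone, the same on both sides.

Each number in a solvent rests on single points at the gas-phase geometries, in electronic energy at B3LYP-D3(BJ)/def2-SVP, and is set against the gas phase; the barrier is counted from the minimum at the reactant end of the path; up to 0.5 kcal/mol counts as about the same. The calculation finds a barrier of 19.6 kcal/mol in the gas phase for this ring opening. With the conductor-like model, acetonitrile lowers the barrier by 1.1 kcal/mol; toluene lowers it by 0.6 kcal/mol. With SMD, acetonitrile lowers the barrier by 0.9 kcal/mol; toluene lowers it by 0.5 kcal/mol: the second counts as about the same as in the gas phase. The conductor-like model and SMD lie within 0.5 kcal/mol of each other in the barrier, for each solvent. Charges are IAO charges. The labelled atoms are C7, C8, C3 and O9, the ring atoms of the reactant as drawn; at them O9-C3 breaks, O9-C7 and C8-C3 rise to double bonds, and C7-C8 drops to a single bond. Signs aside, the labelled atoms bear 0.13 e more charge at the transition state than at the reactant end of the path. In every 100 steps computed alike whose labelled atoms bear over 0.10 e more charge, signs aside, at the transition state, acetonitrile in the conductor-like model lowers the barrier in 64, raises it in 15 and leaves it about the same in 21: this step belongs to the 64 with the lower barrier; in SMD acetonitrile lowers this step's barrier.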